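Each of the three carbons that react in `C/[CH:5]=[CH:8]/C.[H]/N=[C:2](/C)[NH2:7]>>[H]/N=[C:2](/C)[C@@H:8](C)[C@H:5](C)[NH2:7]` carries a methyl group. A class here gathers steps in which the same bonds change; in this step a carbon-carbon bond forms, a carbon-nitrogen bond forms, a carbon-nitrogen bond breaks and a carbon-carbon double bond becomes a single bond; its fellow members are steps that start from two molecules, from a public data set, recomputed here. The class takes in which changing bonds share an atom and leaves out all else in a structure; in size the members go up to 10 non-hydrogen atoms.

The alkene `C/[CH:5]=[CH:8]/C` has C5 and C8 joined by its double bond; each of these carbons bears one methyl group and one hydrogen, and the two methyl groups stand trans across that bond. The amidine `[H]/N=[C:2](/C)[NH2:7]` is built on C2, which bears its methyl group, a doubly bonded imino nitrogen and, on a single bond, the amino nitrogen N7. N7 carries two hydrogens. In this step the C2-N7 bond breaks. A new C2-C8 bond links the amidine carbon to one alkene carbon, a new N7-C5 bond links the amino nitrogen to the other, and C5-C8 drops to a single bond. At the saddle point the reacting atoms C2, C8, C5 and N7 form a ring of four atoms. The product is an open chain in which C2 bears the imino nitrogen, its methyl group and C8, while C5 now bears the amino group. C5 and C8 are stereocentres in the product, each drawn with a defined configuration.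

Barriers from the separated molecules, in electronic energy, in the gas phase, on geometries optimised at B3LYP-D3(BJ)/def2-SVP. Between B3LYP/def2-SVP and B3LYP-D3(BJ)/def2-SVP this step's barrier moves by -7.9 kcal/mol: from 66.3 kcal/mol to 58.4 kcal/mol. Its class, 217 steps computed alike, has a median of -7.1 kcal/mol for that change, with eight of ten from -9.3 kcal/mol to -5.9 kcal/mol: this step lies inside that span. A next step of this class computed alike: its barrier at B3LYP/def2-SVP plus the class's median, give or take 2.2 kcal/mol, is what to expect at B3LYP-D3(BJ)/def2-SVP: it held in eight of ten or more of these steps. Left as it stands, this step's 66.3 kcal/mol at B3LYP/def2-SVP lies 7.9 kcal/mol from its barrier at B3LYP-D3(BJ)/def2-SVP; with the median added the sum reads 59.2 kcal/mol and misses by 0.8 kcal/mol: within the allowance. This step is one of the 217 steps counted.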